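`O=[C:8]1[CH2:5][CH:9]=[CH:4][C@H:6](c2ccccc2Cl)[O:3]1>>O=[C:8]=[O:3].Clc1ccccc1/[CH:6]=[CH:4]/[CH:9]=[CH2:5]`

`O=[C:8]1[CH2:5][CH:9]=[CH:4][C@H:6](C2CCCC2)[O:3]1>>O=[C:8]=[O:3].C1CCC(/[CH:6]=[CH:4]/[CH:9]=[CH2:5])C1`

Each of the two reactions drawn here, read from left to right, is a retro-hetero-Diels-Alder loss of carbon dioxide from a 3,6-dihydro-2-pyranone to a diene.

The single change between the two structures is the group on C6: an aromatic ring bearing chlorine in the 2-chlorophenyl member, a saturated five-membered carbon ring in the cyclopentyl member. Each reactant is a six-membered ring of five carbons and one oxygen, running O3, C8, C5, C9, C4, C6 and back to O3. C8 carries a carbonyl oxygen outside the ring, C5 is a methylene carbon, C9 and C4 share the ring's double bond, and C6 is a stereocentre with one hydrogen. In both reactions two ring bonds are cut: C5-C8 breaks and C6-O3 breaks. No new connection between atoms forms. O3-C8 rises to a double bond, C5-C9 rises to a double bond, C4-C6 rises to a double bond, and C9-C4 drops to a single bond. The varied group is attached directly to C6, a reacting atom at one end of the breaking C6-O3. In the 2-chlorophenyl member, chlorine stands on the aromatic carbon adjacent to the one attached to C6. The products are carbon dioxide, built from C8, O3 and the carbonyl oxygen, and an open-chain diene running C6, C4, C9, C5, with the varied group at C6 and a methylene end at C5.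

The zero of both barriers is the reactant at its lowest located minimum; at 1.0 kcal/mol or less a gap counts as too close to call; no structure is optimised anew for either level: the geometries are those of B3LYP-D3(BJ)/def2-SVP; all barriers here are electronic energies in the gas phase.

At B3LYP/def2-SVP one finds a barrier of 32.2 kcal/mol for the 2-chlorophenyl member and of 35.7 kcal/mol for the cyclopentyl member; the gap is 3.5 kcal/mol, and the lower barrier is the 2-chlorophenyl member's.

At B3LYP-D3(BJ)/def2-SVP the barrier is 32.6 kcal/mol for the 2-chlorophenyl member and 36.9 kcal/mol for the cyclopentyl member: the two lie 4.3 kcal/mol apart, and the 2-chlorophenyl member has the lower barrier.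

With the change of level the 2-chlorophenyl member's barrier moves by +0.4 kcal/mol and the cyclopentyl member's by +1.2 kcal/mol; taken as the cyclopentyl member's barrier less the 2-chlorophenyl member's, the gap is +3.5 kcal/mol at B3LYP/def2-SVP and +4.3 kcal/mol at B3LYP-D3(BJ)/def2-SVP, a move of 0.8 kcal/mol.

Among 387 counted pairs that 306 reactions of the class form, a gap moves by 0.4 kcal/mol in the median where a barrier moves by 0.9 kcal/mol (sizes alone), and by 1.0 kcal/mol or less in eight pairs of ten; among the 253 pairs with a called gap at B3LYP/def2-SVP the order is the same at B3LYP-D3(BJ)/def2-SVP for 236, the other way round for none and too close to call for 17; this pair is among those counted.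

Turning to a further pair of the class, the gap at B3LYP-D3(BJ)/def2-SVP is estimated as the gap at B3LYP/def2-SVP, plus or minus 1.0 kcal/mol in eight cases of ten; the barriers themselves move at least twice as far: 0.9 kcal/mol in the median against 0.4 kcal/mol; none of these numbers says how accurate either level is.

This pair's gap moves by 0.8 kcal/mol, within the 1.0 kcal/mol that eight of ten keep; the pair's order holds: the 2-chlorophenyl member has the lower barrier at B3LYP/def2-SVP and at B3LYP-D3(BJ)/def2-SVP.

How often such an estimate holds was counted on some computed cases of the class; for further cases it may hold less often.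

The barriers are better taken from ωB97M-V/def2-TZVP, which on the same geometries gives 39.6 kcal/mol for the 2-chlorophenyl member and 42.5 kcal/mol for the cyclopentyl member.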